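Start with what you can read off the drawing: `BrC=[C:5]=[O:9].C[C:6](F)=[C:3]=O>>C[C@@:6]1(F)/[C:5](=C\Br)[O:9][C:3]1=O`. What sits on the reacting atoms? In the bromine-bearing ketene, C5 is the central carbon, doubly bonded to O9, and the carbon next to it carries a bromine and a hydrogen. In the other ketene, C3 is the central carbon and carries its own oxygen, and its neighbour C6, doubly bonded to it, carries a methyl group and a fluorine.

Now look at the right-hand side. C6, C5, O9 and C3 make a ring of four atoms. C3 holds its oxygen as a carbonyl group in that ring, and C5 is doubly bonded to the bromine-bearing carbon outside the ring. So C6-C5 forms, C3-O9 forms, C6-C3 drops to a single bond, and C5-O9 drops to a single bond. As drawn, from left to right, this step is a [2+2] cycloaddition of two ketenes to a 4-alkylidene beta-lactone (the diketene type).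

Where was the saddle point between these two sides found? It was optimised, along with the minima on both sides, at B3LYP-D3(BJ)/def2-SVP, and every other level in this case is a single point on those geometries. The level is B3LYP-D3(BJ)/def2-SVP in the gas phase and the energies are given in electronic energy, unless something else is named; a barrier is counted from the separated molecules.

You now have one saddle point and several levels. Which way does each change of level shift this barrier, and by how much? And what is the barrier at each level?

Take the two changes of basis set first. In electronic energy in the gas phase, the change from B3LYP-D3(BJ)/def2-SVP to B3LYP-D3(BJ)/6-31G(d)//B3LYP-D3(BJ)/def2-SVP lowers the barrier, counted from the separated molecules, by 2.1 kcal/mol. In electronic energy in the gas phase, the change from B3LYP-D3(BJ)/def2-SVP to B3LYP-D3(BJ)/def2-TZVP//B3LYP-D3(BJ)/def2-SVP raises the barrier, counted from the separated molecules, by 2.5 kcal/mol. Last comes the one change that keeps the basis set of the geometry's own level. In electronic energy in the gas phase, the change from B3LYP-D3(BJ)/def2-SVP to PBE0-D3(BJ)/def2-SVP//B3LYP-D3(BJ)/def2-SVP lowers the barrier, counted from the separated molecules, by 1.8 kcal/mol.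

And the barriers themselves, level by level? With the saddle point and the minima on both sides kept as optimised at B3LYP-D3(BJ)/def2-SVP, the barrier in electronic energy above the separated molecules in the gas phase comes to 11.8 kcal/mol at B3LYP-D3(BJ)/def2-SVP, 9.8 kcal/mol at B3LYP-D3(BJ)/6-31G(d), 14.4 kcal/mol at B3LYP-D3(BJ)/def2-TZVP and 10.0 kcal/mol at PBE0-D3(BJ)/def2-SVP.

Now take the two ends of the step, from the two ketenes to the ring. What lies between them? The calculation arrives at a -43.1 kcal/mol reaction energy in electronic energy between the separate, relaxed molecules of the two sides at B3LYP-D3(BJ)/def2-SVP in the gas phase. For the same two sides there is also a -44.9 kcal/mol reaction energy in electronic energy between the separate, relaxed molecules of the two sides at B3LYP-D3(BJ)/6-31G(d)//B3LYP-D3(BJ)/def2-SVP in the gas phase. Then comes a -37.3 kcal/mol reaction energy in electronic energy between the separate, relaxed molecules of the two sides at B3LYP-D3(BJ)/def2-TZVP//B3LYP-D3(BJ)/def2-SVP in the gas phase. Last stands a -50.7 kcal/mol reaction energy in electronic energy between the separate, relaxed molecules of the two sides at PBE0-D3(BJ)/def2-SVP//B3LYP-D3(BJ)/def2-SVP in the gas phase. Outside that comparison, ωB97M-V/def2-TZVP, which benchmarks usually find more accurate, gives this step a reaction energy of -44.4 kcal/mol on the same geometries. ωB97M-V/def2-TZVP also gives this step a barrier of 14.1 kcal/mol, though there it is not clearly the better level.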